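Before trusting any number, what do the structures themselves show? The step as drawn is `Nc1nc(O)c2ncn([C@H]3C[C@@H]4C[C:7](CC(=O)O)C[C@@H]4C3)c2n1.COC(=O)[CH:2]=[CH2:6]>>COC(=O)[CH:2][CH2:6][C@:7]1(CC(=O)O)C[C@H]2C[C@H](n3cnc4c(O)nc(N)nc43)C[C@H]2C1`. In kind, the step is an attack of a carbon radical on an alkene that carries an acceptor group. C7 is a ring carbon with three carbon neighbours, and one of them begins a side arm that ends in a carboxylic acid group. C2 carries the methyl ester group, and C6 is the methylene end of the alkene. C7-C6 forms, and C6-C2 becomes single. In the product as drawn, the unpaired electron sits on C2, beside the ester group.

What could be argued from this alone? The forecaster reasoned that three alkyl substituents make C7 nucleophilic and that the ester group makes the alkene electron-poor. That polar match should lower the barrier. The forecaster judged that the ring carbons and side arm at C7 would work against the approach. The forecaster argued that the step should release energy, so the transition state should be early and the forming bond should remain long. The forecaster expected the barrier to include the loss of the weak attraction between the partners.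

How long are the two bonds at the transition state? The optimised structure has C7-C6 measuring 2.29 Å at the saddle point, with a C6-C2 distance of 1.36 Å at the saddle. The guess of 2.31 Å for C7-C6 turned out 0.02 Å too long. What do the two sides offer for comparison? The calculation shows C6-C2 of length 1.32 Å at the path's start, and then C6-C2 at 1.48 Å at the end of the path. Beside these stands C7-C6 at 1.55 Å at the path's end.

How large is the barrier? Numbers mean gas-phase electronic energy, counted from the two partners' complex. Both geometries and energies come from OrbMol v2 (a neural network potential). The calculation arrives at a barrier that comes to 7.7 kcal/mol. The blind guess of 8.0 kcal/mol for the barrier proved 0.3 kcal/mol too high. Where does the step finish? It closes with a reaction energy that comes to -21.4 kcal/mol from start to end of the path. The start is one located arrangement of the partners, in one conformer, which need not be the lowest. The potential approximates ωB97M-V in def2-TZVPD.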